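`CC(=O)c1cccc([C:6]#[N+:4][S-:1])c1.C[CH:3]=[CH2:2]>>CC(=O)c1cccc([C:6]2=[N:4][S:1][C@H:3](C)[CH2:2]2)c1`

`CC(=O)c1cccc([C:6]#[N+:4][S-:1])c1.CO[CH:3]=[CH2:2]>>CO[C@H:3]1[S:1][N:4]=[C:6](c2cccc(C(C)=O)c2)[CH2:2]1`

Read from left to right, both reactions drawn here are of one class: each is a 1,3-dipolar cycloaddition of a nitrile sulfide to an alkene.

The single change between the two reactions stands on C3 of the alkene: the methyl member has a methyl group there, the methoxy member a methoxy group bound through its oxygen. The alkene is propene in the methyl member and methyl vinyl ether in the methoxy member. In both, C3 is the alkene carbon that bears a hydrogen and the varied group, and C2 is the unsubstituted methylene end. The other partner is the same molecule in both reactions: an aromatic nitrile sulfide, with the chain C6-N4-S1, a formal positive charge on N4 and a formal negative charge on S1. The benzene ring joined to C6 carries an acetyl group in the meta position, away from the reacting atoms. Two bonds form: C6-C2 and S1-C3. No bond breaks. C2-C3 drops to a single bond, and C6-N4, drawn triple in the reactant, is drawn double in the product. The varied group sits directly on C3, an atom that gains a bond to S1. Each product contains a five-membered ring of one sulfur, one nitrogen and three carbons. In this ring, S1 is bonded to N4, C6 bears the aryl group, C2 is a methylene carbon, and C3 bears the varied group and is drawn as a stereocentre.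

The two barriers have the same kind of zero: the separated molecules; all barriers here are electronic energies in the gas phase; the energies at both levels rest on the geometries optimised at B3LYP-D3(BJ)/def2-SVP; gaps of 1.0 kcal/mol or less are left uncalled.

The barriers at B3LYP-D3(BJ)/def2-SVP are 4.5 kcal/mol for the methyl member and 3.3 kcal/mol for the methoxy member; the methoxy member's is the lower by 1.2 kcal/mol.

For the methyl member the barrier at B3LYP-D3(BJ)/def2-TZVP is 6.9 kcal/mol, for the methoxy member it is 5.8 kcal/mol, a gap of 1.1 kcal/mol with the methoxy member as the lower.

The methyl member's barrier moves by +2.4 kcal/mol from B3LYP-D3(BJ)/def2-SVP to B3LYP-D3(BJ)/def2-TZVP, the methoxy member's by +2.5 kcal/mol; taken as the methoxy member's barrier less the methyl member's, the gap is -1.2 kcal/mol at B3LYP-D3(BJ)/def2-SVP and -1.1 kcal/mol at B3LYP-D3(BJ)/def2-TZVP, a move of 0.1 kcal/mol.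

Over 522 counted pairs, made of 364 reactions of this class, the sizes of the moves have these medians: 2.7 kcal/mol for a barrier, 0.4 kcal/mol for a gap; for eight of ten gaps the move is 0.8 kcal/mol or less; the order that is called at B3LYP-D3(BJ)/def2-SVP, in 284 pairs, stands at B3LYP-D3(BJ)/def2-TZVP in 254, is turned round in none and is too close to call in 30; this pair is one of those counted.

When a further pair of the class is taken up, the gap at B3LYP-D3(BJ)/def2-TZVP is estimated as the gap at B3LYP-D3(BJ)/def2-SVP, plus or minus 0.8 kcal/mol in eight cases of ten; against a gap's 0.4 kcal/mol, a barrier's own median move is 2.7 kcal/mol: twice as much or more; none of these numbers says how accurate either level is.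

Worked on this pair: a move of 0.1 kcal/mol, within the allowance of 0.8 kcal/mol; and the order stands: the lower barrier is the methoxy member's at B3LYP-D3(BJ)/def2-SVP and at B3LYP-D3(BJ)/def2-TZVP.

How often such an estimate holds was counted on some computed cases of the class; for further cases it may hold less often.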